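Question: how high is the barrier of this step, and how does that height depend on the kind of energy and on the starting point of the count?

In `CC[CH:9]=[N+:1]=[N-:4].c1ccc([C:2]#[CH:5])nc1>>CC[C@H:9]1[N:1]=[N:4][CH:5]=[C:2]1c1ccccn1`, C9 carries an ethyl group and one hydrogen at the carbon end of the diazo unit, C2 carries a pyridyl ring through the ring carbon next to the ring nitrogen, and C5 carries one hydrogen. The new bonds C9-C2 and N4-C5 close a ring of five atoms, C9-N1 drops to a single bond, and C2-C5 drops to a double bond.

The step drawn here, read from left to right, is a 1,3-dipolar cycloaddition of a diazo compound to an alkyne.

The forecaster reasoned that an alkyl diazo compound and an aryl-conjugated alkyne would be a moderately matched pair. The forecaster judged the pyridyl ring only a weak withdrawing group next to a carbonyl. It reasoned that the barrier would also have to pay for bending the linear alkyne. For the overall energy, the forecaster reasoned that the weak alkyne pi bond would give way to strong new bonds. It expected the diazo group to release energy on becoming a nitrogen-nitrogen double bond in the ring. It thought the ring would bring no special stabilisation, since C9 would be saturated.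

For what comes next, here the level is ωB97M-V/def2-TZVP//B3LYP-D3(BJ)/def2-SVP in the gas phase, energies are told in electronic energy and a barrier is measured from the separated molecules, save where something else is named. The calculation arrives at a barrier that comes to 10.5 kcal/mol above the separated molecules, in electronic energy at ωB97M-V/def2-TZVP//B3LYP-D3(BJ)/def2-SVP in the gas phase. The blind forecast of 14.0 kcal/mol for the barrier in electronic energy above the separated molecules at ωB97M-V/def2-TZVP//B3LYP-D3(BJ)/def2-SVP in the gas phase came out 3.5 kcal/mol too high.

The zero-point correction brings a barrier that comes to 11.5 kcal/mol above the separated molecules, in electronic energy with zero-point energy at ωB97M-V/def2-TZVP//B3LYP-D3(BJ)/def2-SVP in the gas phase. Enthalpy comes next with a barrier that comes to 11.0 kcal/mol above the separated molecules, in enthalpy at ωB97M-V/def2-TZVP//B3LYP-D3(BJ)/def2-SVP in the gas phase.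

The harmonic treatment gives a barrier that comes to 24.2 kcal/mol above the separated molecules, in free energy (harmonic, 1 atm) at ωB97M-V/def2-TZVP//B3LYP-D3(BJ)/def2-SVP in the gas phase. The low-mode treatment gives a barrier that comes to 24.9 kcal/mol above the separated molecules, in free energy (low modes after Grimme, 1 atm) at ωB97M-V/def2-TZVP//B3LYP-D3(BJ)/def2-SVP in the gas phase. The other standard state brings a barrier that comes to 22.4 kcal/mol above the separated molecules, in free energy (harmonic, 1 M) at ωB97M-V/def2-TZVP//B3LYP-D3(BJ)/def2-SVP in the gas phase. In that same standard state, the low-mode treatment comes to a barrier that comes to 23.0 kcal/mol above the separated molecules, in free energy (low modes after Grimme, 1 M) at ωB97M-V/def2-TZVP//B3LYP-D3(BJ)/def2-SVP in the gas phase.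

The count can also start at the complex that the two partners form. That zero gives a barrier that comes to 14.9 kcal/mol above the complex of the two partners, in electronic energy at ωB97M-V/def2-TZVP//B3LYP-D3(BJ)/def2-SVP in the gas phase. Its harmonic counterpart is a barrier that comes to 18.9 kcal/mol above the complex of the two partners, in free energy (harmonic, 1 atm) at ωB97M-V/def2-TZVP//B3LYP-D3(BJ)/def2-SVP in the gas phase.

Where does the step lead? It leads to the ring `CC[C@H]1N=NC=C1c1ccccn1`. On the energy of the whole step, the blind forecast of -42.0 kcal/mol for the reaction energy in electronic energy between the separate, relaxed molecules of the two sides at ωB97M-V/def2-TZVP//B3LYP-D3(BJ)/def2-SVP in the gas phase came out 20.8 kcal/mol too high. The step shows a -62.8 kcal/mol reaction energy between the separate, relaxed molecules of the two sides, in electronic energy at ωB97M-V/def2-TZVP//B3LYP-D3(BJ)/def2-SVP in the gas phase. The path shows a -58.0 kcal/mol reaction energy between the minima at the two ends of the path, in electronic energy at ωB97M-V/def2-TZVP//B3LYP-D3(BJ)/def2-SVP in the gas phase. The same path shows a -54.1 kcal/mol reaction energy between the minima at the two ends of the path, in electronic energy at B3LYP-D3(BJ)/def2-SVP in the gas phase.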